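Two bonds have to be made in `CC(=O)[N-:9]/[N+:7](C)=[N:8]/C.CO/[CH:5]=[CH:3]/C>>CO[C@@H:5]1[N:8](C)[N:7](C)[N:9](C(C)=O)[C@H:3]1C`: N8-C5 and N9-C3. As drawn, from left to right, this step is a 1,3-dipolar cycloaddition of an azimine to an alkene. Two further bonds change in order: N8-N7 drops to a single bond, and C5-C3 drops to a single bond. The azimine is a chain of three nitrogen atoms, N9, N7 and N8. N7, the central atom, carries a methyl group and the formal positive charge, and a double bond joins it to N8, which carries a second methyl group. N9, at the other end of the chain, carries the formal negative charge and an acetyl group, with the carbonyl carbon bonded directly to N9. The alkene partner has its double bond between C5 and C3, drawn with trans geometry. C5 bears a methoxy group, attached through its oxygen, and one hydrogen; C3 bears a methyl group and one hydrogen. The labels fix the pairing of the ends: N8, the methyl-bearing end of the chain, meets the methoxy-bearing carbon C5, and N9, the acetyl-bearing end, meets the methyl-bearing carbon C3. The transition state of this step has the endo shape. Endo and exo go by the alkene's methyl group here, and not by its ether group. The product holds a new saturated five-membered ring of three nitrogen atoms and two carbon atoms. Its formal charges are gone, N7 now has three single bonds, and C5 and C3 are stereocentres. Counted from the separated molecules: electronic energies, gas phase, geometries from B3LYP-D3(BJ)/def2-SVP throughout. This step's barrier is 14.9 kcal/mol at M06-2X/def2-TZVP and 13.9 kcal/mol at ωB97M-V/def2-TZVP: it moves by -1.0 kcal/mol. The 162 steps of its class computed alike show -0.6 kcal/mol in the median for that change, eight of ten between -1.4 kcal/mol and +0.2 kcal/mol: this step lies inside that span. Add the class's median to a barrier at M06-2X/def2-TZVP: in eight of ten or more of these steps the sum lay within 0.8 kcal/mol of the barrier at ωB97M-V/def2-TZVP; on a next step of the class allow for as much. For this step the sum is 14.3 kcal/mol and the barrier at ωB97M-V/def2-TZVP 13.9 kcal/mol: 0.4 kcal/mol apart, within the allowance; with nothing added the two barriers lie 1.0 kcal/mol apart; this step is one of the 162 steps counted.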